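At the reactant end of the path lies the left side of this reaction: `COC[C:9]1=[CH:1]CCC[C@H:3]1[N:6]=[N+:4]=[N-:5]>>COC[C:9]1=[CH:3]CCC[C@@H:1]1[N:5]=[N+:4]=[N-:6]`. That left side is a six-membered carbon ring with a double bond between C9 and C1. C9 also carries the methoxymethyl group. C3, the next ring atom on the other side of C9, is a saturated carbon with one hydrogen, and it holds the azide through N6. Along the azide, N6 is joined to the central N4, which bears the formal positive charge, and N4 is joined to the terminal N5, which bears the formal negative charge. Three methylene groups close the ring between C1 and C3.

The step drawn here, read from left to right, is a [3,3]-sigmatropic shift of an allylic azide (Winstein rearrangement). The two sides of this step are mirror images of one molecule, which a drawing without stereo marks does not show: the step is degenerate.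

The drawing says which bonds are at stake. N5-C1 forms and N6-C3 breaks, so the azide ends up on C1, now held through N5, while N6 becomes its terminal atom. C9-C1 drops to a single bond and C3-C9 rises to a double bond. On the right side, the ring keeps its six atoms, the double bond lies between C9 and C3, and C1 is the saturated carbon with one hydrogen. The atoms that carry the change form a chain, N5, N4, N6, C3, C9, C1, and the two atoms at its ends are the ones that become bonded.

The drawing holds no energies, so the terms come next. Throughout, barriers are counted from the minimum at the reactant end of the path; unless something else is named they are given in electronic energy, in the gas phase, at B3LYP-D3(BJ)/def2-SVP. Likewise, by bond order is meant the Wiberg bond order in the IAO basis, by charge the IAO charge.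

The two bonds to watch along the path are N5-C1 and N6-C3: 24% into the stretch of the path in which the bonds change, the electronic energy at B3LYP-D3(BJ)/def2-SVP in the gas phase stands at 17.9 kcal/mol above the minimum at the reactant end of the path; N5-C1 is 2.47 Å long (bond order 0.11), N6-C3 is 1.83 Å long (0.62).

Where, on the way from N6-C3 to N5-C1, does the transition state lie? The transition state comes at 49% of the stretch of the path in which the bonds change. Judged by how far the bond changes have come at the transition state, 49% on average (under 40% early, over 60% late), the transition state is central; the per cent of the stretch says where it lies on the way, which is another measure.

How high is the barrier to carrying the azide from C3 to C1? The calculation gives a barrier in electronic energy above the minimum at the reactant end of the path at B3LYP-D3(BJ)/def2-SVP in the gas phase that comes to 23.3 kcal/mol. Beside it stands a barrier in electronic energy above the minimum at the reactant end of the path at ωB97M-V/def2-TZVP//B3LYP-D3(BJ)/def2-SVP in the gas phase that comes to 26.0 kcal/mol.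

Do N5-C1 and N6-C3 change together, or one after the other? In the calculation, along the path N5-C1 lags behind N6-C3. Bond by bond, N6-C3 reaches half of its change at 36% of the stretch of the path in which the bonds change, and N5-C1 reaches half of its change at 64% of that stretch.

Then the same pair, N5-C1 and N6-C3, comes up once more: 98% into the stretch of the path in which the bonds change, the electronic energy at B3LYP-D3(BJ)/def2-SVP in the gas phase stands at 7.4 kcal/mol above the minimum at the reactant end of the path; N5-C1 is 1.56 Å long (bond order 0.84), N6-C3 is 2.72 Å long (0.03). At 98% of that stretch the path is not yet at its end: the energy there lies 8.7 kcal/mol above the minimum at the product end of the path. The step has a reaction energy of -1.3 kcal/mol in electronic energy between the minima at the two ends of the path at B3LYP-D3(BJ)/def2-SVP in the gas phase.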